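`C[C:5](=[O:1])[CH:6]=[C:7]=[O:10].Brc1ccc([C:4]#[CH:9])cc1>>C[c:5]1[o:1][cH:9][c:4](-c2ccc(Br)cc2)[c:7](=[O:10])[cH:6]1`

`C[C:5](=[O:1])[CH:6]=[C:7]=[O:10].CC[C:4]#[CH:9]>>CC[c:4]1[c:7](=[O:10])[cH:6][c:5](C)[o:1][cH:9]1`

Taken from left to right as drawn, the one reaction is a [4+2] cycloaddition of an alpha-oxoketene with an alkyne to a 4H-pyran-4-one and so is the other.

One change between the two structures: the group on C4, a bromine-bearing benzene ring in the 4-bromophenyl member, an ethyl chain in the ethyl member. Everything else in the drawing I write out once for both. Left-hand side, two molecules. One is the alpha-oxoketene: C5 with its methyl and its carbonyl oxygen O1, then C6, then the ketene carbon C7 with O10. The other is the alkyne, C4 triple-bonded to C9, and C9 carries a hydrogen. Right-hand side, one molecule, with a six-membered ring of one oxygen and five carbons. Walking round that ring: O1, C9, C4, C7, C6, C5, and back to O1. O10 is the carbonyl oxygen on C7, outside the ring. New on the right-hand side are two bonds, O1-C9 and C7-C4. No bond is lost outright. O1-C5 drops to a single bond, C6-C7 drops to a single bond, and C5-C6 rises to a double bond. C9-C4 is triple on the left-hand side and double on the right-hand side. The changed group stands on C4, an atom whose bonds change, on both sides: on the left-hand side C4 is one end of the triple bond, on the right-hand side a ring atom bonded to C7 and C9.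

At neither level is a structure relaxed again: reactants and products stand as optimised at B3LYP-D3(BJ)/def2-SVP; right-hand side less left-hand side, taken between the separate, relaxed molecules of the two sides: that is either member's reaction energy; a difference of 1.0 kcal/mol or less is too close to call; above that, the lower reaction energy is the more negative or less positive one; the reaction energies compared are electronic ones, for the gas phase.

For the reaction energy at B3LYP/def2-SVP the calculation returns -55.1 kcal/mol for the 4-bromophenyl member and -57.4 kcal/mol for the ethyl member; the two differ by 2.3 kcal/mol, with the ethyl member the lower.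

The 4-bromophenyl member's reaction energy at B3LYP-D3(BJ)/def2-SVP amounts to -62.3 kcal/mol, the ethyl member's to -63.9 kcal/mol: a difference of 1.6 kcal/mol, and the ethyl member lies lower.

Subtracting the 4-bromophenyl member's reaction energy from the ethyl member's gives the energy of a formal exchange: the ethyl member's reaction forwards, the 4-bromophenyl member's backwards.

As the level changes, the 4-bromophenyl member's reaction energy shifts by -7.2 kcal/mol, the ethyl member's by -6.5 kcal/mol; that takes the difference from -2.3 kcal/mol to -1.6 kcal/mol: a change of 0.7 kcal/mol.

For this class the count runs over 333 pairs, which draw on 229 reactions: 0.3 kcal/mol is the median size of a difference's change, 6.0 kcal/mol that of a reaction energy's shift; in eight pairs out of ten the change is 0.9 kcal/mol or less; a lower member can be named at B3LYP/def2-SVP in 228 pairs: at B3LYP-D3(BJ)/def2-SVP the same member is lower in 212, the other in none, and the call is too close in 16; this pair was itself counted.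

If the pair is a new one of this class, carry the difference at B3LYP/def2-SVP over unchanged; eight times out of ten the difference at B3LYP-D3(BJ)/def2-SVP lies within 0.9 kcal/mol of that; the ranking is kept in 212 of 228 ranked pairs; single reaction energies are shifted at least twice as much, 6.0 kcal/mol against 0.3 kcal/mol in the median; the 0.9 kcal/mol reflects how the differences scatter, not how accurate either level is.

Held against that rule, this pair's difference changes by 0.7 kcal/mol, within the rule's 0.9 kcal/mol; at B3LYP/def2-SVP as at B3LYP-D3(BJ)/def2-SVP, the lower reaction energy belongs to the ethyl member.

How often such an estimate holds was counted on some computed cases of the class; for further cases it may hold less often.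

With the geometries unchanged, a better level, ωB97M-V/def2-TZVP, gives reaction energies of -55.6 kcal/mol for the 4-bromophenyl member and -56.9 kcal/mol for the ethyl member.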